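The first reactant, `C[N-:3][N+:9]#[C:4]C(F)(F)F`, carries a methyl group on N3, which is drawn with a negative formal charge, and a trifluoromethyl group on C4; N9, drawn positive, lies between them. The second reactant, `[CH2:7]=[CH:8]C(=O)NC`, has an unsubstituted methylene end at C7 and a methylamide carbonyl group on C8. In the product `CNC(=O)[C@H:8]1[CH2:7][C:4](C(F)(F)F)=[N:9][N:3]1C` the bonds C4-C7 and N3-C8 are new bonds, so a ring of five atoms closes, C4-N9 drops from a triple to a double bond, and C7-C8 drops to a single bond.

The forecaster reasoned that the charged three-atom partner is a reactive species of raised energy. It reasoned that the trifluoromethyl group would make this partner still readier to add to an alkene, so the climb in bare electronic energy was expected to be small. The forecaster thought that trading a pi bond and the linear unit for two sigma bonds and a conjugated ring should release a great deal of energy.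

A convention for the energies is needed at this point: the level is ωB97M-V/def2-TZVP//B3LYP-D3(BJ)/def2-SVP in the gas phase and the energies are given in electronic energy, unless something else is named; a barrier is counted from the separated molecules. For the saddle point the calculation gives a 2.8 kcal/mol barrier in electronic energy above the separated molecules at ωB97M-V/def2-TZVP//B3LYP-D3(BJ)/def2-SVP in the gas phase. On the height of this climb, the blind forecast of 11.5 kcal/mol for the barrier in electronic energy above the separated molecules at ωB97M-V/def2-TZVP//B3LYP-D3(BJ)/def2-SVP in the gas phase lies 8.7 kcal/mol over the calculated value. The product side comes out with a reaction energy of -76.3 kcal/mol in electronic energy between the separate, relaxed molecules of the two sides at ωB97M-V/def2-TZVP//B3LYP-D3(BJ)/def2-SVP in the gas phase. The blind forecast of -57.0 kcal/mol for the reaction energy in electronic energy between the separate, relaxed molecules of the two sides at ωB97M-V/def2-TZVP//B3LYP-D3(BJ)/def2-SVP in the gas phase lies 19.3 kcal/mol over the calculated value.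

The same saddle point can be quoted in other kinds of energy. With the vibrational ground level included, the result is a 3.9 kcal/mol barrier in electronic energy with zero-point energy above the separated molecules at ωB97M-V/def2-TZVP//B3LYP-D3(BJ)/def2-SVP in the gas phase. The enthalpy of activation is the gap in heat content between the saddle point and the starting molecules, thermal terms included. Its value here is a 3.4 kcal/mol barrier in enthalpy above the separated molecules at ωB97M-V/def2-TZVP//B3LYP-D3(BJ)/def2-SVP in the gas phase. The next kind is the free energy: going from electronic energy to free energy (harmonic, 1 atm) at B3LYP-D3(BJ)/def2-SVP in the gas phase raises the barrier, counted from the separated molecules, by 14.6 kcal/mol. On the reference level this corresponds to a 17.4 kcal/mol barrier in free energy (harmonic, 1 atm) above the separated molecules at ωB97M-V/def2-TZVP//B3LYP-D3(BJ)/def2-SVP in the gas phase. Treating the low modes after Grimme leads to a 17.9 kcal/mol barrier in free energy (low modes after Grimme, 1 atm) above the separated molecules at ωB97M-V/def2-TZVP//B3LYP-D3(BJ)/def2-SVP in the gas phase. Changing the standard state as well leaves a 16.0 kcal/mol barrier in free energy (low modes after Grimme, 1 M) above the separated molecules at ωB97M-V/def2-TZVP//B3LYP-D3(BJ)/def2-SVP in the gas phase.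

The level of theory is the remaining variable: keeping the structures of the saddle point and of the minima on both sides as B3LYP-D3(BJ)/def2-SVP gave them, the barrier in electronic energy above the separated molecules in the gas phase is -2.4 kcal/mol at B3LYP-D3(BJ)/def2-SVP, -2.9 kcal/mol at B3LYP-D3(BJ)/6-31G(d), 1.3 kcal/mol at B3LYP-D3(BJ)/def2-TZVP, 0.6 kcal/mol at ωB97X-D/def2-SVP and 2.8 kcal/mol at ωB97M-V/def2-TZVP. Against the level of the geometry, in electronic energy in the gas phase, the change from B3LYP-D3(BJ)/def2-SVP to B3LYP-D3(BJ)/6-31G(d)//B3LYP-D3(BJ)/def2-SVP moves the barrier, counted from the separated molecules, by 0.5 kcal/mol, which counts as about the same. With the triple-zeta basis, in electronic energy in the gas phase, the change from B3LYP-D3(BJ)/def2-SVP to B3LYP-D3(BJ)/def2-TZVP//B3LYP-D3(BJ)/def2-SVP raises the barrier, counted from the separated molecules, by 3.6 kcal/mol. For the other functional, in electronic energy in the gas phase, the change from B3LYP-D3(BJ)/def2-SVP to ωB97X-D/def2-SVP//B3LYP-D3(BJ)/def2-SVP raises the barrier, counted from the separated molecules, by 3.0 kcal/mol.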